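In `[CH3:6][OH:3].C[C:1](C)=[N:7]C1CCCC1>>[CH2:6]=[O:3].C[CH:1](C)[NH:7]C1CCCC1`, H6-C1 and H3-N7 form and H6-C6 and O3-H3 break: H6 passes from C6 to C1, and H3 passes from O3 to N7. One reactant is methanol: C6 is its only carbon and carries three hydrogens, H6 among them, and O3 carries H3 as its one hydrogen. No alkyl group stands on C6. The other reactant is the imine of acetone with a cyclopentyl group on nitrogen: C1 carries two methyl groups and stands in a double bond to N7, and N7 is joined to one ring carbon of the cyclopentyl group. Neither C1 nor N7 carries a hydrogen in the imine, and neither reactant carries a formal charge. C6-O3 rises to a double bond, and the methanol becomes formaldehyde, with two hydrogens left on C6. C1-N7 drops to a single bond, and the imine becomes a secondary amine in which C1 bears the former H6 and N7 bears the former H3. For this reaction's class there is a card (the numbers of one class's reactions, counted together), made from 54 reactions that we computed ourselves; as drawn, each is an uncatalysed transfer of two hydrogens from an alcohol to an imine; they all pair an alkanol, a primary alcohol, or a secondary alcohol with a methyl group on the carbinol carbon, with an imine of formaldehyde, an N-methyl aldimine of another aldehyde or an imine of acetone; each holds 7 to 11 non-hydrogen atoms in all. The level is ωB97M-V/def2-TZVP//B3LYP-D3(BJ)/def2-SVP in the gas phase, the energies are electronic, and a barrier counts from the separated molecules. The card's barriers have a median of 29.4 kcal/mol; eight of ten lie between 28.1 kcal/mol and 31.3 kcal/mol. The card checks itself: one member is left out and estimated by the median of the rest, and so each in turn; the mean miss is 1.0 kcal/mol, and for 85% of the members the estimate comes within two kcal/mol. Made without this reaction, the estimate is 29.5 kcal/mol. The calculation on this reaction itself puts the barrier at 28.2 kcal/mol. The range of eight in ten of the card's barriers has this one at its lower edge, within 0.1 kcal/mol of that end. At 1.3 kcal/mol too high, the estimate's miss is larger than the card's mean error of 1.0 kcal/mol. At the saddle point, H6-C1: between 1.51 Å and 1.54 Å in eight of ten of the card's reactions, 1.53 Å by the card's estimate, 1.56 Å in the calculation; H3-N7: between 1.10 Å and 1.16 Å in eight of ten of the card's reactions, 1.14 Å by the card's estimate, 1.08 Å in the calculation; H6-C6: between 1.26 Å and 1.29 Å in eight of ten of the card's reactions, 1.28 Å by the card's estimate, 1.27 Å in the calculation; O3-H3: between 1.32 Å and 1.47 Å in eight of ten of the card's reactions, 1.37 Å by the card's estimate, 1.54 Å in the calculation.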